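`[CH:4]#[N+:7][O-:8].C1CC[C:3](=[S:1])CC1`

Bonds to make: C4-S1 and O8-C3, and the reaction that asks for them is `[CH:4]#[N+:7][O-:8].C1CC[C:3](=[S:1])CC1>>C1CC[C:3]2(CC1)[O:8][N:7]=[CH:4][S:1]2`. As drawn, from left to right, this step is a 1,3-dipolar cycloaddition of a nitrile oxide to a thiocarbonyl group. I read the left side now. C4 carries one hydrogen and a triple bond to N7. N7 bears the formal plus charge. O8 is attached to N7 and bears the formal minus charge. In the other molecule, C3 belongs to a six-membered carbon ring and holds S1 by a double bond. Now the right side. S1-C3 drops to a single bond. C4-N7 drops to a double bond. C3 stays in its six-membered ring and also belongs to a new five-membered ring of C3, O8, N7, C4 and S1. The formal charges are gone. No bond drawn on the left breaks outright.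

That settles the bookkeeping. Three questions stay open. How high is the barrier? What does the reaction energy come to? How far do those numbers differ from level to level? I start with the level at which the structures were found. The saddle point and the minima on both sides were optimised at B3LYP-D3(BJ)/def2-SVP. At the saddle point, the reacting atoms form a ring of five atoms.

The level is B3LYP-D3(BJ)/def2-SVP in the gas phase and the energies are given in electronic energy, unless something else is named; a barrier is counted from the separated molecules. For this step, the calculation gives a barrier in electronic energy above the separated molecules at B3LYP-D3(BJ)/def2-SVP in the gas phase that comes to 2.1 kcal/mol. Across the arrow, I note a -42.1 kcal/mol reaction energy in electronic energy between the separate, relaxed molecules of the two sides at B3LYP-D3(BJ)/def2-SVP in the gas phase.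

Now I hold those structures and change the level. Every other level is a single point on them. I take the name that opens with the same letters next: B3LYP/6-31G(d). For the saddle point, I write down a barrier in electronic energy above the separated molecules at B3LYP/6-31G(d)//B3LYP-D3(BJ)/def2-SVP in the gas phase that comes to 7.1 kcal/mol. Across the arrow, the computed value is a -39.1 kcal/mol reaction energy in electronic energy between the separate, relaxed molecules of the two sides at B3LYP/6-31G(d)//B3LYP-D3(BJ)/def2-SVP in the gas phase. I record the shift: going from B3LYP-D3(BJ)/def2-SVP to B3LYP/6-31G(d)//B3LYP-D3(BJ)/def2-SVP, in electronic energy in the gas phase, raises the barrier, counted from the separated molecules, by 5.0 kcal/mol.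

One name remains, ωB97X-D/def2-SVP, and it carries the basis set of the optimisation level. For the saddle point, I now have a barrier in electronic energy above the separated molecules at ωB97X-D/def2-SVP//B3LYP-D3(BJ)/def2-SVP in the gas phase that comes to 6.0 kcal/mol. Across the arrow, I note a -45.8 kcal/mol reaction energy in electronic energy between the separate, relaxed molecules of the two sides at ωB97X-D/def2-SVP//B3LYP-D3(BJ)/def2-SVP in the gas phase. I close the list with the shift: going from B3LYP-D3(BJ)/def2-SVP to ωB97X-D/def2-SVP//B3LYP-D3(BJ)/def2-SVP, in electronic energy in the gas phase, raises the barrier, counted from the separated molecules, by 3.9 kcal/mol.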